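`CC(C)(C)/[CH:8]=[CH:6]\[CH2:9][N:4]=[N+:2]=[N-:1]>>CC(C)(C)[C@H:8]([CH:6]=[CH2:9])[N:1]=[N+:2]=[N-:4]`

`Fc1cccc(/[CH:8]=[CH:6]\[CH2:9][N:4]=[N+:2]=[N-:1])c1>>Fc1cccc([C@@H:8]([N:1]=[N+:2]=[N-:4])[CH:6]=[CH2:9])c1`

Each of the two reactions drawn here, read from left to right, is a [3,3]-sigmatropic shift of an allylic azide (Winstein rearrangement).

The single change between the two structures is the group on C8: a tert-butyl group in the tert-butyl member, a 3-fluorophenyl group in the 3-fluorophenyl member. The rest of the two reactants is identical, so one description does for both. Each is an open chain: the group, then C8 double-bonded to C6, then the methylene carbon C9, which carries the azide through N4, with N2 in the middle of the azide and N1 at its free end. In both members N1-C8 forms and N4-C9 breaks. C6-C8 drops to a single bond, and C9-C6 rises to a double bond. That puts the changed group on an atom that gains a bond. Note for later: the azide is now attached through N1, and N4 is its free end. In each product C8 carries four different substituents: a hydrogen, the changed group, the azide, and C6, which now belongs to a terminal alkene with C9 as its methylene end. Each product is drawn as one stereoisomer at C8.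

At 1.0 kcal/mol or less a gap counts as too close to call; the energies in both media rest on the geometries optimised in the gas phase; a barrier means, for both members, the height above the reactant at its lowest located minimum; every barrier below is an electronic energy at B3LYP-D3(BJ)/def2-SVP.

For the tert-butyl member the barrier in the gas phase is 24.3 kcal/mol, for the 3-fluorophenyl member it is 26.6 kcal/mol: the two lie 2.3 kcal/mol apart, and the tert-butyl member has the lower barrier.

The tert-butyl member's barrier stands at 23.5 kcal/mol and the 3-fluorophenyl member's at 25.9 kcal/mol in a conductor-like polarizable continuum model of toluene, a gap of 2.4 kcal/mol with the tert-butyl member as the lower.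

The barriers move by -0.8 kcal/mol for the tert-butyl member and by -0.7 kcal/mol for the 3-fluorophenyl member between the gas phase and the conductor-like model of toluene; the gap between the two, counted as the 3-fluorophenyl member's barrier less the tert-butyl member's, changes from +2.3 kcal/mol to +2.4 kcal/mol, by 0.1 kcal/mol.

Taking the counted pairs of the class together, 106 pairs of 82 reactions, a gap moves by 0.7 kcal/mol in the median where a barrier moves by 0.8 kcal/mol (sizes alone), and by 1.0 kcal/mol or less in eight pairs of ten; 92 of the pairs have a gap that is called in the gas phase: in the conductor-like model of toluene the order is kept in 91 of these, turned round in none and too close to call in 1; this pair is one of those counted.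

If a further pair of this class is in question, the estimate of the gap in the conductor-like model of toluene is the gap in the gas phase, to within 1.0 kcal/mol in eight cases of ten; against a gap's 0.7 kcal/mol, a barrier's own median move is 0.8 kcal/mol: more, but not twice as much; these numbers leave aside how near the continuum model comes to the truth.

Here the gap moves by 0.1 kcal/mol and so lies within the 1.0 kcal/mol that eight of ten keep; the tert-butyl member has the lower barrier in the gas phase and in the conductor-like model of toluene alike: the order holds.

How often such an estimate holds was counted on some computed cases of the class; for further cases it may hold less often.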